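What sits on the atoms that react in `Fc1ccccc1[C:7]#[N+:2][S-:3].C[Se][CH:4]=[CH2:8]>>C[Se][C@H:4]1[C:7](c2ccccc2F)=[N:2][S:3][CH2:8]1`? One partner is an unbranched chain of carbon, nitrogen and sulfur. C7 carries a phenyl ring with fluorine on the ring carbon next to the point of attachment, C7 is triple-bonded to N2, and N2 is bonded to S3. As drawn, N2 bears a formal positive charge and S3 a formal negative charge. The other partner is a vinyl group on selenium: C4 carries the methylseleno group and one hydrogen, C8 is the methylene end, and a double bond joins the two.

Which atoms can meet? The chain has two ends, C7 and S3, and the vinyl group has two carbons, C4 and C8. When each end of the chain bonds to one vinyl carbon, a ring closes through N2. The product holds a five-membered ring of three carbons, one nitrogen and one sulfur.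

Which end goes to which carbon? The drawn product settles it: C7 is bonded to C4, and S3 is bonded to C8. The methylseleno group therefore stands on the ring carbon next to the carbon that bears the fluorophenyl ring, and the methylene group lies between C4 and S3.

Which bonds change? C7-C4 and S3-C8 form in the same step, and no bond is drawn as broken. C7-N2, triple in the reactant, is double in the product, and C4-C8 drops to a single bond. The product as drawn carries no formal charges. The fluorophenyl ring and the methyl group on selenium stay as drawn.

Now the height of the barrier for this step.

No structure was relaxed in a solvent: each number there rests on single points at the gas-phase geometries and is set against the gas phase; energies are electronic, at B3LYP-D3(BJ)/def2-SVP, the barrier counted from the complex of the two partners; 0.5 kcal/mol or less counts as about the same.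

For this joining of the two partners the calculation finds a barrier of 14.6 kcal/mol in the gas phase.

The conductor-like model raises the barrier by 1.3 kcal/mol in acetonitrile and raises it by 0.6 kcal/mol in toluene.

SMD raises the barrier by 1.4 kcal/mol in acetonitrile and raises it by 1.0 kcal/mol in toluene.

The conductor-like model and SMD lie within 0.5 kcal/mol of each other in the barrier, for each solvent.

The charges are IAO charges.

The labelled atoms are C7, N2 and S3, the carbon, nitrogen and sulfur of the chain, together with C4, the vinyl carbon on selenium, and C8, its methylene end; at these atoms C7-C4 and S3-C8 form, C7-N2 passes from triple to double, and C4-C8 drops to a single bond.

Signs aside, the labelled atoms bear about as much charge at the transition state as at the reactant end of the path.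

Of every 100 steps computed alike whose labelled atoms bear about as much charge, signs aside, at the transition state, acetonitrile in the conductor-like model lowers the barrier in 46, leaves it about the same in 36 and raises it in 18: this step is one of the 18 with the higher barrier; in SMD acetonitrile raises this step's barrier.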